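Start with what sits around the reacting atoms in `O[C:2]#[C:7][C:1](O)=[O:4]`. C2 is one end of a triple bond and carries a hydroxy group. C7 is the other alkyne carbon, and it is joined to C1, the carbon of a carboxylic acid group. O4 is the carbonyl oxygen on C1, and a second hydroxy group sits on the same carbon. The partner is dihydrogen, `[H][H]`. The product `O[CH:2]=[C:7]=[C:1](O)[OH:4]` is an allene with a hydroxy group at one end and two at the other.

Three bonds are made or broken. C2-Ha forms and O4-Hb forms, while Hb-Ha breaks. In the drawn structures C2-C7 drops to a double bond, C1-C7 rises to a double bond and C1-O4 drops to a single bond. The reacting atoms Ha, C2, C7, C1, O4 and Hb make up a ring of six atoms at the transition state.

What would one expect from the structures alone? The forecaster reasoned that the hydroxy group on C2 pushes electron density along the chain toward the acid oxygens. It reasoned that C2 would then take Ha as a hydride-like piece and that O4 would take Hb as a proton-like piece. The forecaster thought that this polarity should help, but it judged that splitting dihydrogen with no metal and no outside base should still be very costly. The forecaster argued that the dihydrogen bond would be opened by donation into C2, so C2-Ha should change before O4-Hb. It pictured a transition state that would lie midway between the two ends, since the dihydrogen bond should be stretched there while the new bonds should still be long. The forecaster expected the bonds to change in a single stage with no hidden intermediate.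

Now follow the path. Two conventions apply: unless something else is named, an energy here is an electronic energy at B3LYP-D3(BJ)/def2-SVP in the gas phase, and a barrier is counted from the complex of the two partners, and bond orders are Wiberg bond orders in the IAO basis and charges are IAO charges.

The place to look near the reactant end is the pair of contacts that dihydrogen makes with C2 and O4. In the calculation, 23% into the stretch of the path in which the bonds change, the electronic energy at B3LYP-D3(BJ)/def2-SVP in the gas phase stands at 25.1 kcal/mol above the complex of the two partners; C2-Ha is 2.01 Å long (bond order 0.05), O4-Hb is 1.67 Å long (0.10), Hb-Ha is 0.78 Å long (0.84).

Next comes the top of the climb. The computed path shows a barrier of 38.0 kcal/mol in electronic energy above the complex of the two partners at B3LYP-D3(BJ)/def2-SVP in the gas phase. A second energy on the same geometry comes out as a barrier of 43.0 kcal/mol in electronic energy above the complex of the two partners at ωB97M-V/def2-TZVP//B3LYP-D3(BJ)/def2-SVP in the gas phase. On the height, the blind forecast of 55.0 kcal/mol for the barrier in electronic energy above the complex of the two partners at B3LYP-D3(BJ)/def2-SVP in the gas phase was 17.0 kcal/mol too high. As to where the top lies, the blind forecast that the transition state would be central holds: judged by how far the bond changes have come, the transition state is central.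

What matters next is how the two new bonds to hydrogen stand beside the old one. Hb-Ha reaches half of its change at 56% of the stretch of the path in which the bonds change; O4-Hb reaches half of its change at 60% of that stretch; C2-Ha reaches half of its change at 65% of that stretch. Concerning the sequence, the blind forecast that C2-Ha would change before O4-Hb along the path stays open: the calculation does not settle it.

The last thing to check is the product end, where Ha and Hb sit on their new atoms. There, 97% into the stretch of the path in which the bonds change, the electronic energy at B3LYP-D3(BJ)/def2-SVP in the gas phase stands at 13.8 kcal/mol above the complex of the two partners; C2-Ha is 1.15 Å long (bond order 0.85), O4-Hb is 0.98 Å long (0.79), Hb-Ha is 1.51 Å long (0.04).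

The blind forecast that the path would run in one stage holds: along the path the bonds change in one stage.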